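In `CCOC(=O)[C:6](/[CH:2]=[N:5]/C)=[N+:8]=[N-:4]>>CCOC(=O)[c:6]1[cH:2][n:5](C)[n:4][n:8]1`, the one bond to be made is N5-N4, and no bond has to be broken. As drawn, from left to right, this step is a ring closure of an alpha-diazoimine to a 1,2,3-triazole. The reactant `CCOC(=O)[C:6](/[CH:2]=[N:5]/C)=[N+:8]=[N-:4]` is an ethyl ester whose carbonyl carbon is attached to C6. C6 is the diazo carbon: it is doubly bonded to N8, which carries the formal positive charge, and N8 is doubly bonded to the terminal N4, which carries the formal negative charge. C6 also holds C2, a carbon with one hydrogen, and C2 is doubly bonded to the imine nitrogen N5, which bears a methyl group. N5 and N4 stand at the two ends of the chain N5, C2, C6, N8, N4, so the new bond closes a five-membered ring. The product `CCOC(=O)[c:6]1[cH:2][n:5](C)[n:4][n:8]1` carries no formal charge. In its ring, drawn with alternating bonds, N5-C2 and C6-N8 drop to single bonds and C2-C6 rises to a double bond. Barriers are heights above the reactant at its lowest located minimum; all barriers rest on electronic energies from B3LYP-D3(BJ)/def2-SVP; the structures are the gas-phase ones throughout, and a solvent model is laid on them in single-point calculations. This step's barrier stands at 7.1 kcal/mol in a conductor-like polarizable continuum model of acetonitrile and at 6.6 kcal/mol in the SMD (solvation model based on density) continuum model of acetonitrile; the shift with the change of model is -0.5 kcal/mol. Looking at all 92 counted steps of this class, the median shift of the barrier is -0.6 kcal/mol; eight of ten lie between -0.7 kcal/mol and -0.4 kcal/mol; this step belongs to those counted and lies within that span. With a further step of the class in view, take 0.6 kcal/mol off its barrier in the conductor-like model of acetonitrile to estimate the one in the SMD model of acetonitrile, the margin being 0.2 kcal/mol, the farthest that the span runs from its median; the margin is on the shift alone, not on how true either model is. With this step's own numbers the rule reads 7.1 kcal/mol less 0.6 kcal/mol, or 6.5 kcal/mol, beside 6.6 kcal/mol computed in the SMD model of acetonitrile, so that 0.1 kcal/mol lies between the two, inside the margin; without the 0.6 kcal/mol of the rule the gap is 0.5 kcal/mol.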